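`F[C:4]1=[CH:8][C@@H:2](c2ccccc2)[N:7]=[N:1][CH2:9]1>>F[C:4](/[CH:8]=[CH:2]\c1ccccc1)=[CH2:9].[N:7]#[N:1]`

`COC(=O)O[C:4]1=[CH:8][C@H:2](c2ccccc2)[N:7]=[N:1][CH2:9]1>>COC(=O)O[C:4](/[CH:8]=[CH:2]\c1ccccc1)=[CH2:9].[N:7]#[N:1]`

Taken from left to right as drawn, the one reaction is a retro-Diels-Alder loss of dinitrogen from a 3,6-dihydropyridazine to a diene and so is the other.

One group is changed between the two structures: the fluoro member has a fluorine on C4 where the methoxycarbonyloxy member has a methoxycarbonyloxy group, bound to C4 through an oxygen. The left-hand side of each member is one molecule, a six-membered ring of four carbons and two nitrogens. Going round that ring, the atoms are C4, C8, C2, N7, N1 and C9, and C9 is bonded back to C4. C2 bears a phenyl ring. The right-hand side of each member is two molecules: dinitrogen, made up of N1 and N7, and an open-chain diene with the carbon chain C9, C4, C8, C2, which ends in the phenyl ring. In both members C2-N7 breaks and C9-N1 breaks, so the ring is gone on the right-hand side. C2-C8 rises to a double bond, C4-C9 rises to a double bond, N1-N7 rises to a triple bond, and C8-C4 drops to a single bond. The changed group stands on C4 on both sides, so it sits on an atom whose bonds change. On the right-hand side C4 is an inner carbon of the diene, and C9 is a methylene end. The broken bond C9-N1 starts at C9, the neighbour of C4, and the broken bond C2-N7 starts at C2, two bonds from C4.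

Structures are not part of the comparison: reactants and products are those optimised at B3LYP-D3(BJ)/def2-SVP for both levels; both reaction energies are defined alike: the difference between the separate, relaxed molecules of the two sides, with the left-hand side subtracted; lower means more negative or less positive, and a lower member is named only where the two differ by more than 1.0 kcal/mol; gas phase and electronic energy are common to the four reaction energies.

At B3LYP-D3(BJ)/def2-SVP the fluoro member shows a reaction energy of -34.9 kcal/mol, the methoxycarbonyloxy member one of -32.3 kcal/mol, so that the fluoro member lies 2.6 kcal/mol lower.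

The reaction energies at B3LYP-D3(BJ)/def2-TZVP are -40.1 kcal/mol (the fluoro member) and -38.2 kcal/mol (the methoxycarbonyloxy member), so that the fluoro member lies 1.9 kcal/mol lower.

The difference, the methoxycarbonyloxy member's reaction energy less the fluoro member's, is itself a reaction energy: that of a formal exchange, the methoxycarbonyloxy member's reaction run forwards and the fluoro member's run backwards.

The step from B3LYP-D3(BJ)/def2-SVP to B3LYP-D3(BJ)/def2-TZVP changes the reaction energy of the fluoro member by -5.2 kcal/mol and that of the methoxycarbonyloxy member by -5.9 kcal/mol; the difference reads +2.6 kcal/mol at B3LYP-D3(BJ)/def2-SVP and +1.9 kcal/mol at B3LYP-D3(BJ)/def2-TZVP and so changes by 0.7 kcal/mol.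

In this class, where 315 pairs of 253 reactions are counted, this change of level shifts a reaction energy by 6.1 kcal/mol and the difference within a pair by 0.3 kcal/mol, median sizes; in eight pairs out of ten the difference changes by at most 0.7 kcal/mol; ranking is possible at B3LYP-D3(BJ)/def2-SVP for 240 pairs: at B3LYP-D3(BJ)/def2-TZVP the ranking comes out the same in 224, opposite in none, too close to call in 16; this pair was itself counted.

In the case of one more pair from this class, estimate the difference at B3LYP-D3(BJ)/def2-TZVP by the one at B3LYP-D3(BJ)/def2-SVP; eight times out of ten the two lie within 0.7 kcal/mol; in 224 of the 240 ranked pairs the lower member stays the same; single reaction energies are shifted at least twice as much, 6.1 kcal/mol against 0.3 kcal/mol in the median; what is measured is the change of level, not the error of either level.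

This pair: a change of 0.7 kcal/mol in the difference, within the 0.7 kcal/mol that covers eight pairs in ten; at B3LYP-D3(BJ)/def2-SVP as at B3LYP-D3(BJ)/def2-TZVP, the lower reaction energy belongs to the fluoro member.

How often such an estimate holds was counted on some computed cases of the class; for further cases it may hold less often.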